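The forecaster could see the two drawn structures, the list of bonds that change, and the method that was to be applied; it could see no energy, no length and no bond order. The open-chain reactant `N[C:6](=[O:3])N[CH:2](O)[CH:5]=O` carries a urea unit whose substituted nitrogen is bonded to C2, and C2 in turn bears a hydroxyl group and the formyl carbon C5. In the product `N[C:6]1([O:3][CH:5]=O)N[CH:2]1O` the formyl group sits on O3, and C2, C6 and the nitrogen between them make up a three-membered ring. With labels the step reads `N[C:6](N[CH:2](O)[CH:5]=O)=[O:3]>>N[C:6]1([O:3][CH:5]=O)N[CH:2]1O`. The bond C2-C6 forms, the bond C5-O3 forms, and the bond C2-C5 breaks, while C6-O3 drops to a single bond. The reacting atoms C2, C5, O3 and C6 form a ring of four atoms at the transition state.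

From these structures the forecaster reasoned that the formyl carbon would leave C2 for the urea oxygen while C2 would close onto the former carbonyl carbon. The forecaster thought that nothing in the molecule should make this easy. It reasoned that the urea carbonyl would give up its stabilisation, that a small ring would have to be built, and that a carbon-carbon bond would have to be given up. The hydroxyl group on C2 and the amino group on C6 were expected to help, but the forecaster judged that their help would not offset these costs. The barrier was therefore expected to lie in the range of unassisted skeletal rearrangements. The forecaster argued that the product should lie above the open-chain reactant in energy, so that the transition state should come late. The forecaster pictured the breaking carbon-carbon bond as stretched and the migrating carbon as leaning toward the oxygen.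

The geometry of the saddle point comes before its energy. For the breaking bond, the optimised reactant has C2-C5 at 1.53 Å at the reactant end of the path, and the saddle point has C2-C5 at 2.22 Å at the transition state. On this distance, the forecast of 2.05 Å for C2-C5 was 0.17 Å too short. The bond from the formyl carbon to the oxygen appears as C5-O3 at 1.47 Å, against C5-O3 at 1.34 Å at the product end of the path. The blind forecast of 1.95 Å for C5-O3 at the transition state was 0.48 Å too long. The ring-closing contact is found as C2-C6 at 1.85 Å, to be set beside C2-C6 at 1.50 Å at the product end of the path.

How far has each bond come at the saddle point? For what follows, the charges are IAO charges and the bond orders are of Wiberg's kind, in the IAO basis, at B3LYP-D3(BJ)/def2-SVP. By that count, C2-C5 stands at 72% of its change in bond order at the transition state, and C5-O3 stands at 68% of its change in bond order. For the ring closure, C2-C6 stands at 44% of its change in bond order. Over the whole set, the three forming and breaking bonds have made 61% of their change in bond order on average. As to the position of the saddle point on the path, the blind forecast that the transition state would be late holds: the transition state is late.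

The energies remain, and energies are given in electronic energy at ωB97M-V/def2-TZVP//B3LYP-D3(BJ)/def2-SVP in the gas phase, unless something else is named, and a barrier is counted from the minimum at the reactant end of the path. The two ends of the path are separated by a 37.0 kcal/mol reaction energy in electronic energy between the minima at the two ends of the path at ωB97M-V/def2-TZVP//B3LYP-D3(BJ)/def2-SVP in the gas phase. The climb to the saddle point comes out as an 80.0 kcal/mol barrier in electronic energy above the minimum at the reactant end of the path at ωB97M-V/def2-TZVP//B3LYP-D3(BJ)/def2-SVP in the gas phase. Concerning this height, the blind forecast of 65.0 kcal/mol for the barrier in electronic energy above the minimum at the reactant end of the path at ωB97M-V/def2-TZVP//B3LYP-D3(BJ)/def2-SVP in the gas phase was 15.0 kcal/mol too low.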